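`CO[c:5]1[cH:4][cH:3]o[cH:1]1.C1CC1[CH:8]=[O:6]`

One group changes, and only one: the aldehyde carbon C8 carries a cyclopropyl ring in one reaction and a methyl group in the other. The furan stays as it is, `CO[c:5]1[cH:4][cH:3]o[cH:1]1`, with its methoxy group on C5. Its partner is `O=CC1CC1` for the cyclopropyl member and `CC=O` for the methyl member. I write the cyclopropyl step out in full: `CO[c:5]1[cH:4][cH:3]o[cH:1]1.C1CC1[CH:8]=[O:6]>>CO[C:5]1=[CH:4][C@H:3]2O[C@@H:1]1[C@H:8](C1CC1)[O:6]2`. Now I read the bonds off it. C1-C8 forms. C3-O6 forms. C8-O6 drops to a single bond. C1-C5 and C4-C3 drop to single bonds, and C5-C4 rises to a double bond. C8 gains a bond, so the varied group sits directly on a reacting atom.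

Several things are open for me. How high is the barrier with each group? Has C1-C8, the bond at the changed carbon, come as far in one member as in the other? And C3-O6, one atom further from the group? Where does each step end?

I start with the energy. The level is ωB97M-V/def2-TZVP//B3LYP-D3(BJ)/def2-SVP in the gas phase and the energies are given in electronic energy, unless something else is named; a barrier is counted from the separated molecules. I compare the two members directly: going from the methyl member to the cyclopropyl member raises the barrier in electronic energy above the separated molecules at ωB97M-V/def2-TZVP//B3LYP-D3(BJ)/def2-SVP in the gas phase by 1.8 kcal/mol, from 20.9 kcal/mol to 22.7 kcal/mol.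

Now I go to the transition states, one member at a time. By bond order is meant the Wiberg bond order in the IAO basis, at B3LYP-D3(BJ)/def2-SVP. Which of the two new bonds has come further with the cyclopropyl ring on C8? At the transition state of the cyclopropyl member, C3-O6 is less advanced than C1-C8. I ask the same of the methyl member. At the transition state of the methyl member, C1-C8 is further along than C3-O6. Next I set the two new bonds of both members side by side. The two members are about the same in the C1-C8 distance, the C3-O6 distance, the mean share of their change in bond order that the two forming bonds have made and the synchronicity, all at the transition state. Where on the path do the saddle points sit? The transition state is central in both members.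

Then the end of the step. Each product holds a new ring through C1-C8 and C3-O6, with C5-C4 as its double bond. How do the two reaction energies stand? The reaction energy in electronic energy between the separate, relaxed molecules of the two sides at ωB97M-V/def2-TZVP//B3LYP-D3(BJ)/def2-SVP in the gas phase for the methyl member, -4.1 kcal/mol, is lower than that for the cyclopropyl member, -1.5 kcal/mol. One last look: the barriers from the method that built the geometries. The barrier in electronic energy above the separated molecules at B3LYP-D3(BJ)/def2-SVP in the gas phase for the methyl member, 19.4 kcal/mol, is lower than that for the cyclopropyl member, 22.0 kcal/mol.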